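In `N#CC[C:5]1=[C:7](C(F)(F)F)[C@@H:2]2CC[C@H:4]1[C:9]2=[O:3]>>N#CC[C:5]1=[CH:4]CC[CH:2]=[C:7]1C(F)(F)F.[C-:9]#[O+:3]`, two bonds have to break, C2-C9 and C4-C9, and no new pair of atoms is joined. C2-C7 rises to a double bond, C5-C4 rises to a double bond, C7-C5 drops to a single bond, and C9-O3 becomes a triple bond. In the reactant, the carbonyl carbon C9 forms a one-atom bridge between C2 and C4, while C5 carries the cyanomethyl group and C7 the trifluoromethyl group. The product keeps a six-membered carbon ring, now with two double bonds. As drawn, from left to right, this step is a cheletropic loss of carbon monoxide from a cyclic ketone to a diene. How high is the saddle point between these structures? Does that one saddle point have a single barrier, or does the number change with the kind of energy and with the method?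

Energies are given in electronic energy at ωB97M-V/def2-TZVP//B3LYP-D3(BJ)/def2-SVP in the gas phase, unless something else is named, and a barrier is counted from the reactant at its lowest located minimum. On this basis the calculation places the saddle point at a 37.1 kcal/mol barrier in electronic energy above the reactant at its lowest located minimum at ωB97M-V/def2-TZVP//B3LYP-D3(BJ)/def2-SVP in the gas phase. Zero-point energy comes in next, and the climb then stands at a 34.5 kcal/mol barrier in electronic energy with zero-point energy above the reactant at its lowest located minimum at ωB97M-V/def2-TZVP//B3LYP-D3(BJ)/def2-SVP in the gas phase. Going from electronic energy to electronic energy with zero-point energy at B3LYP-D3(BJ)/def2-SVP in the gas phase lowers the barrier, counted from the reactant at its lowest located minimum, by 2.6 kcal/mol. The thermal step to enthalpy leads to a 35.0 kcal/mol barrier in enthalpy above the reactant at its lowest located minimum at ωB97M-V/def2-TZVP//B3LYP-D3(BJ)/def2-SVP in the gas phase. Going from electronic energy to enthalpy at B3LYP-D3(BJ)/def2-SVP in the gas phase lowers the barrier, counted from the reactant at its lowest located minimum, by 2.1 kcal/mol.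

The free energy of activation is the difference in Gibbs free energy between the saddle point and the reactant, the quantity that enters the rate constant of transition state theory. The harmonic treatment yields a 34.1 kcal/mol barrier in free energy (harmonic, 1 atm) above the reactant at its lowest located minimum at ωB97M-V/def2-TZVP//B3LYP-D3(BJ)/def2-SVP in the gas phase. Going from electronic energy to free energy (harmonic, 1 atm) at B3LYP-D3(BJ)/def2-SVP in the gas phase lowers the barrier, counted from the reactant at its lowest located minimum, by 3.0 kcal/mol. Treating the low modes by Grimme's scheme yields a 34.1 kcal/mol barrier in free energy (low modes after Grimme, 1 atm) above the reactant at its lowest located minimum at ωB97M-V/def2-TZVP//B3LYP-D3(BJ)/def2-SVP in the gas phase. On the molar standard state, the two treatments give a 34.1 kcal/mol barrier in free energy (harmonic, 1 M) above the reactant at its lowest located minimum at ωB97M-V/def2-TZVP//B3LYP-D3(BJ)/def2-SVP in the gas phase and a 34.1 kcal/mol barrier in free energy (low modes after Grimme, 1 M) above the reactant at its lowest located minimum at ωB97M-V/def2-TZVP//B3LYP-D3(BJ)/def2-SVP in the gas phase.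

The method is the other variable, and the structures stay as they are while the energy is evaluated anew. On the geometries optimised at B3LYP-D3(BJ)/def2-SVP, the saddle point's and those of the minima on both sides, the barrier in electronic energy above the reactant at its lowest located minimum in the gas phase comes to 34.1 kcal/mol at B3LYP-D3(BJ)/def2-SVP, 34.3 kcal/mol at M06-2X/6-311+G(d,p), 40.7 kcal/mol at PBE0-D3(BJ)/def2-SVP, 39.5 kcal/mol at ωB97X-D/def2-TZVP and 37.1 kcal/mol at ωB97M-V/def2-TZVP. Method by method, set against B3LYP-D3(BJ)/def2-SVP, M06-2X/6-311+G(d,p)//B3LYP-D3(BJ)/def2-SVP moves the barrier, counted from the reactant at its lowest located minimum, by 0.2 kcal/mol, which counts as about the same, both in electronic energy in the gas phase. In the same comparison, set against B3LYP-D3(BJ)/def2-SVP, PBE0-D3(BJ)/def2-SVP//B3LYP-D3(BJ)/def2-SVP raises the barrier, counted from the reactant at its lowest located minimum, by 6.6 kcal/mol, both in electronic energy in the gas phase. The remaining functional completes the set: set against B3LYP-D3(BJ)/def2-SVP, ωB97X-D/def2-TZVP//B3LYP-D3(BJ)/def2-SVP raises the barrier, counted from the reactant at its lowest located minimum, by 5.4 kcal/mol, both in electronic energy in the gas phase.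

The step ends with a reaction energy of 4.6 kcal/mol in electronic energy between the minima at the two ends of the path at B3LYP-D3(BJ)/def2-SVP in the gas phase. It also has a reaction energy of 2.4 kcal/mol in electronic energy between the minima at the two ends of the path at ωB97M-V/def2-TZVP//B3LYP-D3(BJ)/def2-SVP in the gas phase.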